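The forecaster could see the two structures, the bonds that change, the level and the medium. It could see no number of the calculation. The step as drawn is `N#Cc1ccc([C:1]#[N+:3][S-:9])cc1.CS[CH:2]=[CH2:7]>>CS[C@@H:2]1[S:9][N:3]=[C:1](c2ccc(C#N)cc2)[CH2:7]1`. Partner A is `N#Cc1ccc([C:1]#[N+:3][S-:9])cc1`, which bears C1, N3 and S9, and partner B is `[CH2:7]=[CH:2]SC`, which bears C2 and C7. The step drawn here, read from left to right, is a 1,3-dipolar cycloaddition of a nitrile sulfide to an alkene.

What do the drawings themselves say? Partner A carries a cyano group at the para position of its aryl ring. C1 is bound to that ring, and the chain runs on from C1 through N3 to S9. Partner B is an alkene with a thiomethyl group on C2, and C7 is its terminal carbon. C1-C7 forms and S9-C2 forms. The atoms C1, N3, S9, C2 and C7 end up in one ring, and the aryl ring with its cyano group stays on C1.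

What might these groups do to the barrier? The forecaster reasoned that the thiomethyl group would push density onto C7. It reasoned that the cyano group would pull density out of the dipole and lower its accepting orbital on C1. The forecaster judged nitrile sulfides to be reactive, high-energy dipoles. It thought this pairing would narrow the frontier gap. From the narrowed gap the forecaster inferred a figure for the barrier.

What should the transition state look like? The forecaster reasoned that a ring closure releasing energy should make the transition state early. It expected C1-C7 to be still long there. It expected S9-C2 to be much longer than C1-C7. It guessed a length for each of the two bonds.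

How high does the path climb? One convention comes first: what follows is electronic energy at ωB97M-V/def2-TZVP on geometries from B3LYP-D3(BJ)/def2-SVP in the gas phase wherever nothing else is named, with each barrier counted from the complex of the two partners. With the saddle point and the minima on both sides kept as optimised at B3LYP-D3(BJ)/def2-SVP, the barrier in electronic energy above the complex of the two partners in the gas phase comes to 11.0 kcal/mol at B3LYP-D3(BJ)/def2-SVP, 11.4 kcal/mol at B3LYP/6-31G(d), 13.5 kcal/mol at M06-2X/6-31G(d), 15.1 kcal/mol at ωB97X-D/def2-TZVP and 14.6 kcal/mol at ωB97M-V/def2-TZVP. The blind forecast of 11.0 kcal/mol for the barrier in electronic energy above the complex of the two partners at ωB97M-V/def2-TZVP//B3LYP-D3(BJ)/def2-SVP in the gas phase came out 3.6 kcal/mol too low.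

Does the path pause anywhere on its way to the ring? The path runs in one stage.

What lies at the end of it? The calculation arrives at a reaction energy in electronic energy between the minima at the two ends of the path at ωB97M-V/def2-TZVP//B3LYP-D3(BJ)/def2-SVP in the gas phase that comes to -46.2 kcal/mol.

How much charge has passed between the two partners by the saddle point? The bond orders are of Wiberg's kind, in the IAO basis and the charges are IAO charges, at B3LYP-D3(BJ)/def2-SVP. Partner A has taken up 0.07 e of charge at the transition state, and partner B has given up 0.07 e of charge at the transition state.

Now the two new bonds, one at a time. Take C1-C7. The optimised structures have C1-C7 at 1.52 Å at the product end of the path and C1-C7 at 2.22 Å at the transition state. The forecast of 2.15 Å for C1-C7 came out 0.07 Å too short, which counts as a hit.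

The other new bond is S9-C2. The same two structures have S9-C2 at 1.86 Å at the product end of the path and S9-C2 at 3.02 Å at the transition state. The forecast of 2.70 Å for S9-C2 came out 0.32 Å too short.

How far along the path does the saddle point stand? In the calculation it has a C1-C7 bond order of 0.29 and an S9-C2 bond order of 0.17. Of the bonds drawn in the partners, the same structure has a C1-N3 bond order of 2.11 and a C7-C2 bond order of 1.62. C1-C7 has made 30% of its change in bond order, and S9-C2 has made 18% of its change in bond order. The two forming bonds have made 24% of their change in bond order on average. The blind forecast that the transition state would be early holds: the transition state is early.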